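`CC(=O)O/[CH:3]=[CH:4]/[CH:9]=[CH2:7].C[C:8](c1ccccc1)=[S:6]>>CC(=O)O[C@@H:3]1[CH:4]=[CH:9][CH2:7][S:6][C@:8]1(C)c1ccccc1`

`CC(=O)O/[CH:3]=[CH:4]/[CH:9]=[CH2:7].C[C:8](c1ccco1)=[S:6]>>CC(=O)O[C@@H:3]1[CH:4]=[CH:9][CH2:7][S:6][C@:8]1(C)c1ccco1`

The pair shown is made of two reactions of a single class: each time, from left to right as drawn, a hetero-Diels-Alder reaction of a diene with a thiocarbonyl compound.

Both reactions have the same diene on the left-hand side: a chain of four carbons, C3, C4, C9 and C7, with an acetoxy group on C3 and double bonds at C3-C4 and C9-C7. Its partner in each reaction is a thiocarbonyl compound whose C8-S6 double bond has a methyl group on C8. The right-hand side of each reaction is a single molecule, a six-membered ring made up of S6, C8, C3, C4, C9 and C7. This ring contains two bonds absent from the left-hand side: C3-C8 forms between the end of the diene that bears the acetoxy group and the thiocarbonyl carbon, and C7-S6 forms between the methylene end of the diene and the sulfur. No pair of atoms bonded on the left-hand side is separated on the right-hand side. What is gone is three double bonds: C3-C4 drops to a single bond, C9-C7 drops to a single bond and C8-S6 drops to a single bond, while C4-C9 rises to a double bond. The one group that is changed stands on C8: a phenyl group in the phenyl member, a 2-furyl group in the 2-furyl member. On the left-hand side it is attached directly to the thiocarbonyl carbon. On the right-hand side it is attached to the same atom, now a ring carbon bonded to both S6 and C3.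

Reactants and products keep their gas-phase structures, and the solvent model is applied to these in a single-point calculation; a reaction energy is, for both members, the difference between the separate, relaxed molecules of the two sides, left-hand side subtracted from right-hand side; only the medium changes; the reaction energies stay electronic and at B3LYP-D3(BJ)/def2-SVP; which member has the lower, that is the more negative, reaction energy is said only for differences above 1.0 kcal/mol. In the gas phase the reaction energy of the phenyl member is -32.8 kcal/mol and that of the 2-furyl member -29.9 kcal/mol; the two differ by 2.9 kcal/mol, with the phenyl member the lower. In a conductor-like polarizable continuum model of acetonitrile, -30.9 kcal/mol is computed as the reaction energy of the phenyl member, -28.3 kcal/mol as that of the 2-furyl member; the difference comes to 2.6 kcal/mol, and the lower value belongs to the phenyl member. On paper, the 2-furyl member's reaction forwards and the phenyl member's backwards add up to an exchange, whose energy is the 2-furyl member's reaction energy less the phenyl member's. The phenyl member's reaction energy shifts by +1.9 kcal/mol between the gas phase and the conductor-like model of acetonitrile; the 2-furyl member's shifts by +1.6 kcal/mol; that takes the difference from +2.9 kcal/mol to +2.6 kcal/mol: a change of 0.3 kcal/mol. For this class the count runs over 32 pairs, which draw on 54 reactions: the median sizes are 1.5 kcal/mol for the shift of a reaction energy and 0.2 kcal/mol for the change of a difference; in eight pairs out of ten the change stays at 0.5 kcal/mol or less; of 26 pairs with a lower member in the gas phase, that member is still the lower in the conductor-like model of acetonitrile in 26, the other one in none, and the call is too close in none; this pair was itself counted for the class. For a pair of the class that was not counted, the difference in the gas phase serves as the estimate in the conductor-like model of acetonitrile, to within 0.5 kcal/mol eight times out of ten; the ranking is kept in 26 of 26 ranked pairs; for a single reaction energy the median shift is 1.5 kcal/mol: at least twice a difference's 0.2 kcal/mol; the accuracy of the continuum model is not what these counts test. In this pair the difference changes by 0.3 kcal/mol, within the rule's 0.5 kcal/mol; in the gas phase as in the conductor-like model of acetonitrile, the lower reaction energy belongs to the phenyl member.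

How often such an estimate holds was counted on some computed cases of the class; for further cases it may hold less often.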